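`[H]/N=C([N:7]=[CH2:5])/[C:3](C)=[CH:6]\[CH3:2]`

Look at the ring of atoms in which the bonds change, and trace it with me: H2, C2, C6, C3, N7, C5, and back to H2. At the saddle point these reacting atoms form a ring of six. The starting molecule is `[H]/N=C([N:7]=[CH2:5])/[C:3](C)=[CH:6]\[CH3:2]`, and the step turns it into `[H]/N=C1\[N:7]([CH3:5])[C:3]1(C)[CH:6]=[CH2:2]`.

What has to happen along that ring? Read it off the drawings. H2 sits on the methyl carbon C2 at one end of the chain, and the methylene carbon C5 sits at the other end, doubly bonded to N7. The C2-H2 bond breaks and the C5-H2 bond forms, which turns C5 into a methyl group on nitrogen. The C5-N7 bond drops to a single bond. The C3-C6 bond drops to a single bond as well, while the C2-C6 bond rises to a double bond, leaving a vinyl group on C3. And what does N7 do with its freed valence? The C3-N7 bond forms. N7 and C3 were both already attached to the imine carbon, so the product holds a small ring of three atoms.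

The saddle point and the minima on both sides were optimised at B3LYP-D3(BJ)/def2-SVP; every other level you will hear is a single point on those geometries. How high is the barrier, and how far does the number differ from one level to another? One convention before any energy: what follows is electronic energy at B3LYP-D3(BJ)/def2-SVP in the gas phase wherever nothing else is named, with each barrier counted from the minimum at the reactant end of the path.

You hear the shifts before the barriers. For the dispersion term by itself, at B3LYP-D3(BJ)/def2-SVP, in electronic energy, the D3(BJ) dispersion term lowers the barrier, counted from the minimum at the reactant end of the path, by 1.5 kcal/mol. What does the change of level do? In the calculation, going from B3LYP-D3(BJ)/def2-SVP to M06-2X/def2-TZVP//B3LYP-D3(BJ)/def2-SVP, in electronic energy in the gas phase, raises the barrier, counted from the minimum at the reactant end of the path, by 5.4 kcal/mol.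

Now write down the barriers themselves, level by level: the barrier in electronic energy above the minimum at the reactant end of the path in the gas phase, always with the saddle point and the minima on both sides as optimised at B3LYP-D3(BJ)/def2-SVP, comes to 42.9 kcal/mol at B3LYP-D3(BJ)/def2-SVP, 44.4 kcal/mol at B3LYP/def2-SVP and 48.4 kcal/mol at M06-2X/def2-TZVP.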